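Two bonds have to break in `CO[C:3]1=[CH:4][CH2:2][O:1][C:7](=O)[CH2:6]1>>CO[C:3]([CH:4]=[CH2:2])=[CH2:6].O=[C:7]=[O:1]`: C6-C7 and C2-O1. As drawn, from left to right, this step is a retro-hetero-Diels-Alder loss of carbon dioxide from a 3,6-dihydro-2-pyranone to a diene. The starting material is a cyclic ester, a six-membered ring of C3, C4, C2, O1, C7 and C6. C7 is the ester carbon: it carries a carbonyl oxygen and is joined to the ring oxygen O1 and to the methylene carbon C6. C2 is a second methylene carbon, between O1 and C4. C3 and C4 share the ring's double bond; C3 carries a methoxy group and C4 one hydrogen. As the ring opens, C6-C3 rises to a double bond, C4-C2 rises to a double bond, and C3-C4 drops to a single bond. The new diene is an open chain with methylene ends at C6 and C2. O1-C7 rises to a double bond, and C7 departs with its two oxygens as carbon dioxide. Measured from the reactant at its lowest located minimum, the two barriers share one level, B3LYP-D3(BJ)/def2-SVP in the gas phase, which also gave geometries and harmonic frequencies; in this class one molecule passes through the saddle point. The energy that vibrations keep at absolute zero, the zero-point energy, differs between starting point and saddle point: that difference is added to the electronic barrier. A correction of -2.0 kcal/mol leads from this step's barrier of 33.4 kcal/mol in electronic energy to 31.4 kcal/mol with zero-point energy. Counted over 491 of the class's steps, the correction has a median of -2.5 kcal/mol; the middle four fifths reach from -2.8 kcal/mol to -2.1 kcal/mol; the step told here lies over that range. For a further step of the class: its electronic barrier less 2.5 kcal/mol, margin 0.4 kcal/mol: enough in at least four of five counted steps. 33.4 kcal/mol less 2.5 kcal/mol leaves 30.9 kcal/mol; computed: 31.4 kcal/mol; the gap, 0.5 kcal/mol, lies outside the margin.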